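The forecaster saw the structures, the bonds that change, the level, the medium and the question put. It saw no number of the calculation.

The reaction as drawn is `CCOc1cccc[n:2]1.C=CC[CH2:9][Br:4]>>C=CC[CH2:9][n+:2]1ccccc1OCC.[Br-:4]`. As drawn, from left to right, this step is a Menshutkin-type alkylation of an azine at nitrogen by an alkyl halide. Partner A is `CCOc1cccc[n:2]1`, which bears N2, and partner B is `C=CC[CH2:9][Br:4]`, which bears Br4 and C9. Partner A is a six-membered ring with one nitrogen, N2, and an ethoxy group on the ring carbon beside it. Partner B is a chain of four carbons with a terminal double bond at one end and bromine on C9 at the other. N2-C9 forms and C9-Br4 breaks, N2 carries a formal positive charge in the product, and bromine leaves as bromide.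

What would the barrier be? The forecaster reasoned that C9 would behave as an ordinary primary carbon bearing bromide. It thought the double bond too remote from C9 to help the transition state. The forecaster expected the ethoxy group to raise the nucleophilicity of N2 somewhat, but was probably mistaken, since an alkoxy group beside a pyridine nitrogen tends to lower its nucleophilicity by inductive withdrawal. It reasoned that the place of that group beside N2 would add a little to the barrier. The forecaster judged that the barrier should sit near those of pyridine alkylations by primary bromides in a polar medium.

What would the transition state look like? The forecaster pictured a backside displacement at C9 with a roughly symmetric arrangement. It expected C9-Br4 to be stretched noticeably and N2-C9 to be still fairly long. The forecaster guessed a value for each of these two lengths. It concluded that the transition state would be central.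

How long are the two bonds in the calculation? For the bond that breaks, the computed path has C9-Br4 measuring 2.00 Å at the reactant end of the path and C9-Br4 measuring 2.49 Å at the transition state. The forecast of 2.50 Å for C9-Br4 is 0.01 Å longer than the calculated value and counts as a hit.

The bond that forms comes next. Here the optimised structures have N2-C9 measuring 1.49 Å at the product end of the path and N2-C9 measuring 2.25 Å at the transition state. The forecast of 2.10 Å for N2-C9 is 0.15 Å shorter than the calculated value and counts as a hit.

Now the energies. Energies are given in electronic energy at ωB97X-D/def2-TZVP//B3LYP-D3(BJ)/ma-def2-SVP (with p functions on hydrogen) in a conductor-like polarizable continuum model of acetonitrile, unless something else is named, and a barrier is counted from the separated molecules; the geometries were optimised in that medium too. The step as a whole comes with a reaction energy in electronic energy between the separate, relaxed molecules of the two sides at ωB97X-D/def2-TZVP//B3LYP-D3(BJ)/ma-def2-SVP (with p functions on hydrogen) in a conductor-like polarizable continuum model of acetonitrile that comes to -19.1 kcal/mol.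

How high is the climb, and which partner pays for it? One figure for the climb is a barrier in electronic energy above the separated molecules at B3LYP-D3(BJ)/ma-def2-SVP (with p functions on hydrogen) in a conductor-like polarizable continuum model of acetonitrile that comes to 13.2 kcal/mol. This figure can be split into what each partner pays and what the pair recovers. The 2.1 kcal/mol of electronic energy to distort partner A, the 20.4 kcal/mol of electronic energy to distort partner B and the electronic interaction energy of -9.3 kcal/mol between them add up to the barrier of 13.2 kcal/mol in electronic energy above the separated molecules at B3LYP-D3(BJ)/ma-def2-SVP (with p functions on hydrogen) in a conductor-like polarizable continuum model of acetonitrile. The electronic distortion energy of partner A at B3LYP-D3(BJ)/ma-def2-SVP (with p functions on hydrogen) in a conductor-like polarizable continuum model of acetonitrile, 2.1 kcal/mol, is smaller than that of partner B, 20.4 kcal/mol.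

The barrier that the energies of this text rest on is a barrier in electronic energy above the separated molecules at ωB97X-D/def2-TZVP//B3LYP-D3(BJ)/ma-def2-SVP (with p functions on hydrogen) in a conductor-like polarizable continuum model of acetonitrile that comes to 19.3 kcal/mol. The blind forecast of 22.0 kcal/mol for the barrier in electronic energy above the separated molecules at ωB97X-D/def2-TZVP//B3LYP-D3(BJ)/ma-def2-SVP (with p functions on hydrogen) in a conductor-like polarizable continuum model of acetonitrile lies 2.7 kcal/mol over the calculated value.

Where has the charge gone, and how far have the bonds come? Bond orders are Wiberg bond orders in the IAO basis and charges are IAO charges, at B3LYP-D3(BJ)/ma-def2-SVP (with p functions on hydrogen). The bromine atom shows a charge of -0.15 e on Br4 at the reactant end of the path and a charge of -0.62 e on Br4 at the transition state. Between the two molecules, partner A has given up 0.23 e of charge at the transition state, and partner B has taken up 0.23 e of charge at the transition state.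

The optimised saddle structure carries a bond order of 0.27 for N2-C9 at the transition state and a bond order of 0.49 for C9-Br4. N2-C9 has made 29% of its change in bond order, and C9-Br4 has made 49% of its change in bond order. On average the two forming and breaking bonds stand at 39% of their change in bond order. The blind forecast that the transition state would be central does not hold: the transition state is early.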